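Start with the drawing: `CCOC(=O)/[CH:1]=[CH:8]/[CH2:9][S@@:3](C)=[O:2]>>CCOC(=O)[C@@H:1]([CH:8]=[CH2:9])[O:2][S:3]C`. On the left, C1 carries the ester group and a double bond to C8, C8 is bonded to the methylene carbon C9, and C9 is bonded to S3. S3 carries a methyl group and the oxygen O2, drawn double-bonded to it. On the right, C1 still carries the ester group and now has O2 on it as well, O2 is singly bonded to S3, which keeps its methyl group, and C8 and C9 make up a terminal double bond.

The step drawn here, read from left to right, is a [2,3]-sigmatropic rearrangement of an allylic sulfoxide or selenoxide (the Mislow-Evans type).

The list from the drawing: C1-O2 forms and C9-S3 breaks. C8-C9 rises to a double bond, C1-C8 drops to a single bond, and S3-O2 drops to a single bond. Convention for the numbers below: by bond order is meant the Wiberg bond order in the IAO basis, by charge the IAO charge, at B3LYP-D3(BJ)/def2-SVP.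

The forecaster reasoned that the ester group on C1 would withdraw electron density from C1 and that the negatively charged O2 would be attracted there, mistaking C1 for the electrophilic end of the double bond, which in this conjugated ester is C8. From that premise it reasoned that this attraction would bring the forming carbon-oxygen bond fairly close at the transition state. The forecaster concluded that C9-S3 would be further along than C1-O2 at the transition state. It argued that a stretched carbon-sulfur bond would shed bond order faster than a distant carbon-oxygen contact would gain it. The forecaster reasoned that the product would lose the conjugation between the ester group and the double bond. It expected the product to be the less stable side of the step, and that should push the barrier up.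

Now the saddle point. The reacting atoms C1, C8, C9, S3 and O2 form a ring of five atoms there, and the carbonyl group on C1 is s-cis, its oxygen on the same side of its bond to C1 as the double bond C1-C8. The optimised structure has lengths of 2.03 Å for C1-O2 and 2.62 Å for C9-S3 at the transition state. Reference points on the path are C1-O2 at 1.44 Å at the product end of the path and C9-S3 at 1.90 Å at the reactant end of the path. The blind forecast of 2.15 Å for C1-O2 at the transition state is 0.12 Å longer than the calculated value and counts as a hit. As for the breaking bond, the forecast of 2.35 Å for C9-S3 is 0.27 Å shorter than the calculated value.

How far has each bond come? The saddle point has a C1-O2 bond order of 0.39 and a C9-S3 bond order of 0.27. Around the ring it also has a C8-C9 bond order of 1.58, a C1-C8 bond order of 1.35 and an S3-O2 bond order of 1.16. C1-O2 has made 40% of its change in bond order, and C9-S3 has made 66% of its change in bond order. Along the path C1-O2 lags behind C9-S3. On the sequence, the blind forecast that C9-S3 would be further along than C1-O2 at the transition state holds: at the transition state, C1-O2 is less advanced than C9-S3. The saddle point is central, and the path runs in one stage.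

How high is this saddle point? Energies are given in free energy (low modes after Grimme, 1 atm) at ωB97M-V/def2-TZVP//B3LYP-D3(BJ)/def2-SVP in the gas phase, unless something else is named, and a barrier is counted from the minimum at the reactant end of the path. The climb comes out as a barrier of 25.9 kcal/mol in free energy (low modes after Grimme, 1 atm) above the minimum at the reactant end of the path at ωB97M-V/def2-TZVP//B3LYP-D3(BJ)/def2-SVP in the gas phase. The blind forecast of 25.0 kcal/mol for the barrier in free energy (low modes after Grimme, 1 atm) above the minimum at the reactant end of the path at ωB97M-V/def2-TZVP//B3LYP-D3(BJ)/def2-SVP in the gas phase lies 0.9 kcal/mol under the calculated value and counts as a hit. On the medium, going from the gas phase to the SMD (solvation model based on density) continuum model of acetonitrile at B3LYP-D3(BJ)/def2-SVP, in electronic energy, raises the barrier, counted from the reactant at its lowest located minimum, by 3.0 kcal/mol. The step closes with a reaction energy of 5.6 kcal/mol in free energy (low modes after Grimme, 1 atm) between the minima at the two ends of the path at ωB97M-V/def2-TZVP//B3LYP-D3(BJ)/def2-SVP in the gas phase.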